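The bonds to be made and broken in `CC(=O)N(C)c1ccccc1-[c:9]1[n:2][n:5][n:8](C)[n:1]1>>CC(=O)N(C)c1ccccc1[C:9]#[N+:1][N-:8]C.[N:2]#[N:5]` are four: C9-N2 and N8-N5 break, and C9-N1 and N5-N2 remain in place and stand as triple bonds in the products as drawn. The step drawn here, read from left to right, is a loss of dinitrogen from a 2,5-disubstituted tetrazole to a nitrile imine.

The reactant `CC(=O)N(C)c1ccccc1-[c:9]1[n:2][n:5][n:8](C)[n:1]1` holds a tetrazole, a five-membered ring of one carbon atom and four nitrogen atoms. Going round that ring from its carbon, the atoms are C9, N2, N5, N8 and N1, and N1 is bonded back to C9. N1 stands between C9 and N8 and is bonded to each of them.

Three of the ring atoms carry nothing beyond their ring neighbours: N1, N2 and N5. N8 bears a methyl group. C9 is bonded directly to a benzene ring. On that benzene ring, the carbon atom next to the one joined to C9 bears an amide nitrogen, and this nitrogen carries a methyl group and an acetyl group. The amide group therefore stands ortho to the bond that links the benzene ring to C9, and it is separated from C9 by two carbon atoms of the benzene ring.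

On the right of the arrow, one molecule has become two. N2 and N5 leave the ring as dinitrogen, `N#N`. The other three ring atoms remain as an open chain in the nitrile imine `C[N-:8][N+:1]#[C:9]c1ccccc1N(C)C(C)=O`, with N1 in its middle, C9 at one end and N8 at the other. C9 still bears the benzene ring, and N8 still bears its methyl group. The reactant is drawn with no formal charges. In the nitrile imine, N1 carries a positive formal charge and N8 a negative one. The benzene ring and the amide group are drawn alike on both sides of the arrow, and every bond that changes lies in the tetrazole ring.

At B3LYP-D3(BJ)/def2-SVP in the gas phase: electronic energies, counted from the minimum at the reactant end of the path; a bond's progress is the share made of its change in Wiberg bond order between the path's two ends. The step has a barrier of 42.3 kcal/mol and a reaction energy of +21.4 kcal/mol. At the saddle point C9-N2 measures 1.79 Å (bond order 0.53) and N8-N5 measures 2.22 Å (bond order 0.30). The 215 steps of its class, computed alike, have a median of 68% for how far the two breaking bonds have come at the saddle point, and eight of ten lie between 67% and 70%; here it is 69% on the mean: this step lies at the upper edge of that span, within a point of its end. Halved at the median of their reaction energies, +18.9 kcal/mol, these steps show a median of 68% at the saddle points of the less uphill half and of 68% in the other half: within a point of each other: in this class the two halves do not part; this step is of the more uphill half. Three classes, computed alike and ordered by their median reaction energies, each with that median and, behind it, the median of how far the bonds have come at its saddle points: an epoxidation of an alkene by a peracid (the Prilezhaev reaction), 176 steps: -53.6 kcal/mol, 27%; a ring closure of an alpha-diazoimine to a 1,2,3-triazole, 69 steps: -21.5 kcal/mol, 20%; this step's class, 215 steps: +18.9 kcal/mol, 68%. In this step's class the bonds have come within 2 points of the class's median in eight of ten or more of the steps: so much to allow for on a next step of the class.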